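`CC(C)(C)[C:4]#[N+:7][CH2-:8].FC(F)(F)[C:3]#[N:9]`

What happens to this ring closure when the hydrogen on C4 is replaced by a tert-butyl group?

Let us begin with that single change. The tert-butyl member is `CC(C)(C)[C:4]#[N+:7][CH2-:8].FC(F)(F)[C:3]#[N:9]>>CC(C)(C)[C:4]1=[N:7][CH2:8][N:9]=[C:3]1C(F)(F)F`, and the hydrogen member is `[CH:4]#[N+:7][CH2-:8].FC(F)(F)[C:3]#[N:9]>>FC(F)(F)[C:3]1=[N:9][CH2:8][N:7]=[CH:4]1`. Compare the two starting molecules, `CC(C)(C)[C:4]#[N+:7][CH2-:8]` and `[CH:4]#[N+:7][CH2-:8]`. Each meets the same partner, `FC(F)(F)[C:3]#[N:9]`, and the one difference is the group on C4.

Now place that group relative to the reacting atoms. It stands directly on C4, an atom that gains a bond: C4-C3 forms, joining C4 to the carbon that carries the trifluoromethyl group. At the other end of the molecule, C8-N9 forms. As drawn, C3-N9 and C4-N7 each drop to a double bond. The product is a five-membered ring.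

That leaves three open questions. What does the group do to the barrier? What does it do at C4 in the transition state? And does anything differ at the other reacting atoms or at the end of the step?

Take the barrier to begin with. For all the energies here, the level is ωB97M-V/def2-TZVP//B3LYP-D3(BJ)/def2-SVP in the gas phase and the energies are given in electronic energy, unless something else is named; a barrier is counted from the separated molecules. With that convention in place, the calculation finds that from the hydrogen member to the tert-butyl member the barrier in electronic energy above the separated molecules at ωB97M-V/def2-TZVP//B3LYP-D3(BJ)/def2-SVP in the gas phase goes down by 2.1 kcal/mol, from -0.7 kcal/mol to -2.8 kcal/mol.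

Next we turn to the transition state of each member. For this part, by bond order is meant the Wiberg bond order in the IAO basis, by charge the IAO charge, at B3LYP-D3(BJ)/def2-SVP. On the position along the path, the transition state is early in both members.

The group stands on C4, so the natural place to look is that atom. What charge does C4 carry at the saddle point? In the computed structures, the charge on C4 at the transition state of the tert-butyl member, 0.02 e, is more positive than that at the transition state of the hydrogen member, -0.12 e.

Then we move outward. How far have C4-C3 and C8-N9 come, how evenly do they change, and what charges sit on C8, C3 and N9? The optimised structures answer together: the two members are about the same in the mean share of their change in bond order that the two forming bonds have made, the charge on C8, the charge on C3, the charge on N9 and the synchronicity, all at the transition state.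

Where does each step end? Both members close the same kind of ring, and the calculation has the reaction energy in electronic energy between the separate, relaxed molecules of the two sides at ωB97M-V/def2-TZVP//B3LYP-D3(BJ)/def2-SVP in the gas phase for the hydrogen member, -73.7 kcal/mol, and that for the tert-butyl member, -73.9 kcal/mol, are about the same.

Finally, take the barriers from the geometry calculation itself: the barrier in electronic energy above the separated molecules at B3LYP-D3(BJ)/def2-SVP in the gas phase for the hydrogen member, -3.3 kcal/mol, is higher than that for the tert-butyl member, -6.6 kcal/mol.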